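A: Start from the drawings. The reactant is `C=[C:8]([N:4]=[CH2:6])[NH:5][C:9](=C)C` and the product is `C=[C:8]([N+:4](=[CH2:6])[C:9](=C)C)[NH-:5]`. In the reactant, N5 carries a hydrogen and links C8 to C9, the carbon of the isopropenyl group. N4, also on C8, is the nitrogen of the imine to C6. In the product the isopropenyl group stands on N4. C9-N4 forms and N5-C9 breaks. Which other reactions change the same bonds?

B: One note on the drawing before that. N4 and N5 both sit on C8, so the group moves from one nitrogen to the other across a single carbon. The product is drawn with a positive formal charge on N4 and a negative one on N5. Now, by what is a set of such reactions held to be one class?

A: The card has its own wording for that.

The members of the class share this much: C9-N4 forms, N5-C9 breaks, and C6-N4 and N5-C8 change their bond order, from one reactant molecule, in the RGD1 data set, computed anew at B3LYP-D3(BJ)/def2-SVP. Nothing else is shared by rule. The numbers of the class are counted over 38 of the reactions of this class from the RGD1 data set that we have computed anew, each with a path of our own that joins its two ends.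

B: Then the card can offer a number for a reaction that has yet to be treated. Before I lean on it: how close does it come for its own members? And in what terms are the energies given?

A: On the terms, unless something else is named, an energy here is an electronic energy at ωB97M-V/def2-TZVP on geometries from B3LYP-D3(BJ)/def2-SVP in the gas phase, and a barrier is counted from the minimum at the reactant end of the path. As a test of the card itself, the count gives a mean absolute error of 16.0 kcal/mol for the card's own estimate of the barrier in electronic energy (the median of the other members), each member left out in turn.

B: Where does the middle of the class lie, and how wide is the spread around it?

A: The anchor is a median barrier of the class of 57.8 kcal/mol in electronic energy above the minimum at the reactant end of the path. At the two edges stand a 10th-percentile barrier of the class of 24.8 kcal/mol and a 90th-percentile barrier of the class of 72.7 kcal/mol.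

B: That is the class. What does the card say for our reaction, with our reaction itself kept out of the count?

A: For this case, the class card's estimate of 57.2 kcal/mol for the barrier in electronic energy above the minimum at the reactant end of the path at ωB97M-V/def2-TZVP//B3LYP-D3(BJ)/def2-SVP in the gas phase, made without this reaction, came out 9.9 kcal/mol too low.

B: Give me the reaction's own energies in full, the climb and the balance between the two ends.

A: The path through the saddle point has a 67.1 kcal/mol barrier in electronic energy above the minimum at the reactant end of the path at ωB97M-V/def2-TZVP//B3LYP-D3(BJ)/def2-SVP in the gas phase. The charge-separated product as drawn comes with a reaction energy of 40.1 kcal/mol in electronic energy between the minima at the two ends of the path at ωB97M-V/def2-TZVP//B3LYP-D3(BJ)/def2-SVP in the gas phase. On where the top lies along the path, the saddle point is late.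

B: Now the geometry. What lengths does the class span for the two bonds at its saddle points?

A: For the breaking bond the card has a 10th-percentile N5-C9 length of 1.58 Å at the transition states of the class and a 90th-percentile N5-C9 length of 2.02 Å. For the forming bond it has a 90th-percentile C9-N4 length of 2.02 Å.

B: And the card's estimates for our two bonds?

A: For the forming bond, the class card's estimate of 1.73 Å for C9-N4 at the transition state, made without this reaction, came out 0.12 Å too long. For the breaking bond, the class card's estimate of 1.74 Å for N5-C9 at the transition state, made without this reaction, came out 0.08 Å too short.

B: Set the two calculated lengths side by side, then. Which is the longer at the saddle point?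

A: In the optimised saddle point, N5-C9 at the transition state, 1.82 Å, is longer than C9-N4, 1.61 Å.

B: A length alone does not tell how far a bond has changed. By what yardstick is that judged, and which of the two bonds has come further?

A: As for the yardstick, the bond orders are of Wiberg's kind, in the IAO basis, at B3LYP-D3(BJ)/def2-SVP. By that yardstick, at the transition state, N5-C9 is less advanced than C9-N4.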